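The forecaster thought the two molecules poorly matched on first sight of their structures. The reaction as drawn is `CC(C)[N:1]=[N+:5]=[N-:7].C[C:4](C)=[CH:3]OC(F)(F)F>>CC(C)[N:1]1[N:5]=[N:7][C@H:3](OC(F)(F)F)[C:4]1(C)C`. As drawn, from left to right, this step is a 1,3-dipolar cycloaddition of an azide to an alkene. Partner A is `CC(C)[N:1]=[N+:5]=[N-:7]`, which bears N1, N5 and N7, and partner B is `C[C:4](C)=[CH:3]OC(F)(F)F`, which bears C3 and C4. N1 bears the isopropyl group, and N7 is the terminal nitrogen of the azide chain. C3 carries one hydrogen and an oxygen with a trifluoromethyl group on it, while C4 carries two methyl groups. Two bonds form, N1-C4 and N7-C3, and C4-C3 and N1-N5 each drop to a single bond. The product contains a five-membered ring.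

The forecaster reasoned that the oxygen on C3 should push electron density onto C4. That would make C4 the nucleophilic carbon of the alkene. The forecaster assumed that N7 would be the electrophilic end of the azide and that N1 would be its more nucleophilic end. N7 would then have to bond to the less nucleophilic carbon, and N1 would have to bond to the more nucleophilic one. The forecaster concluded that both new bonds would pair like with like. It inferred that charge transfer would do little to lower the barrier. The trifluoromethyl group was thought to weaken the donor character of the oxygen, so the alkene should behave almost like a plain olefin. The isopropyl group on N1 and the two methyl groups on C4 should make the union of those two centres unfavourable as well. The forecaster expected each of these features to raise the barrier. It expected N1-C4 to stay long at the saddle point, with substituents at both of its ends. N7-C3, joining a terminal nitrogen to a carbon with one substituent, should be the more advanced bond. The forecaster expected a central transition state, with the ring already organised at the saddle point.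

For the energies that come next, the level is ωB97M-V/def2-TZVP//B3LYP-D3(BJ)/def2-SVP in the gas phase, the energies are given in electronic energy and a barrier is counted from the separated molecules, unless something else is named. The barrier in electronic energy above the separated molecules in the gas phase, always with the saddle point and the minima on both sides as optimised at B3LYP-D3(BJ)/def2-SVP, comes to 16.7 kcal/mol at B3LYP-D3(BJ)/def2-SVP, 15.9 kcal/mol at B3LYP-D3(BJ)/6-31G(d), 22.0 kcal/mol at ωB97X-D/6-311+G(d,p), 25.2 kcal/mol at ωB97X-D/def2-TZVP and 22.9 kcal/mol at ωB97M-V/def2-TZVP. The blind forecast of 27.0 kcal/mol for the barrier in electronic energy above the separated molecules at ωB97M-V/def2-TZVP//B3LYP-D3(BJ)/def2-SVP in the gas phase lies 4.1 kcal/mol over the calculated value. For the whole step, the calculation arrives at a reaction energy that comes to -29.9 kcal/mol in electronic energy between the separate, relaxed molecules of the two sides at ωB97M-V/def2-TZVP//B3LYP-D3(BJ)/def2-SVP in the gas phase.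

Along the route from the two molecules to the ring, the path has a single stage, and the saddle point has a single imaginary frequency of 407i cm-1. Its optimised structure has N1-C4 measuring 2.17 Å at the transition state. The forecast of 2.32 Å for N1-C4 is 0.15 Å longer than the calculated value and counts as a hit. The second forming bond comes with N7-C3 measuring 2.12 Å. The forecast of 2.08 Å for N7-C3 is 0.04 Å shorter than the calculated value and counts as a hit. N1-C4 makes up 36% of the stretching of the two forming bonds in the imaginary mode, and N7-C3 makes up 64% of the stretching of the two forming bonds in the imaginary mode.

The frontier orbitals of the two partners come next: the gap from the HOMO of partner A to the LUMO of partner B at B3LYP-D3(BJ)/def2-SVP, 7.1 eV, is larger than the gap from the HOMO of partner B to the LUMO of partner A at B3LYP-D3(BJ)/def2-SVP, 6.1 eV. For bonding and electron distribution, charges are IAO charges and bond orders are Wiberg bond orders in the IAO basis, at B3LYP-D3(BJ)/def2-SVP. Partner A has taken up 0.07 e of charge at the transition state, and partner B has given up 0.07 e of charge at the transition state. The new bonds at the saddle point carry a bond order of 0.30 for N1-C4 at the transition state and a bond order of 0.37 for N7-C3. Within the partners, the computed structure has a bond order of 1.46 for C4-C3 and a bond order of 2.05 for N5-N7. N1-C4 has covered 32% of the way to its product bond order, and N7-C3 has covered 37% of the way to its product bond order. On average the two forming bonds stand at 34% of their change in bond order, alongside a synchronicity of 0.94 at the transition state. As to where the saddle point lies on the path, the blind forecast that the transition state would be central does not hold: the transition state is early.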